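`CC[C:5](=[O:9])/[C:8](C(F)F)=[C:6](/C)[O:7][SiH:2](C)C`

Question: which bonds change in the step drawn below, and how high is its barrier?

C5 is a carbonyl carbon: it bears an ethyl group and is double-bonded to O9. Its neighbour C8 carries the difluoromethyl group and is double-bonded to C6. C6 bears a methyl group and O7, and O7 is bonded to the silicon atom Si2, which carries one hydrogen and two methyl groups. The reactant is therefore a ketone and a silyl enol ether in one molecule, with C8 shared between the two functions. The chain O9, C5, C8, C6, O7 links the carbonyl oxygen to the silyl-bearing oxygen through three carbon atoms.

The reaction as drawn is `CC[C:5](=[O:9])/[C:8](C(F)F)=[C:6](/C)[O:7][SiH:2](C)C>>CC/[C:5]([O:9][SiH:2](C)C)=[C:8](\C(F)F)[C:6](C)=[O:7]`.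

Comparing the two sides atom by atom, Si2 has changed its oxygen: O9-Si2 forms and O7-Si2 breaks. The chain has to answer that change. On the product side, C5-C8 rises to a double bond, C8-C6 drops to a single bond, C6-O7 rises to a double bond and O9-C5 drops to a single bond. The double bonds have thus traded places along the chain. Each carbon keeps its substituent: the ethyl group stays on C5, the difluoromethyl group on C8 and the methyl group on C6. The product is again a ketone and a silyl enol ether in one molecule, but the roles of the two ends are swapped. C6 is now the ketone carbon, and C5 is the enol carbon that bears the silyl-bearing oxygen. What remains is the height of the barrier to this shift of Si2.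

Energies are electronic, at B3LYP-D3(BJ)/def2-SVP; the barrier is counted from the minimum at the reactant end of the path; each number in a solvent rests on single points at the gas-phase geometries and is set against the gas phase; 0.5 kcal/mol or less counts as about the same.

The calculation gives the shift of Si2 a barrier of 5.5 kcal/mol in the gas phase.

In acetonitrile the conductor-like model lowers the barrier by 0.5 kcal/mol and SMD lowers it by 0.8 kcal/mol: the first counts as about the same as in the gas phase.

In toluene the conductor-like model lowers the barrier by 0.3 kcal/mol and SMD lowers it by 0.3 kcal/mol: both count as about the same as in the gas phase.

Acetonitrile and toluene leave the barrier about where the other does, 0.2 kcal/mol apart, both in the conductor-like model.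

Charges are IAO charges.

The labelled atoms as drawn are the silicon Si2, the oxygens O7 and O9, and the carbons C5, C6 and C8, and the bonds that change at them are O9-Si2, which forms, O7-Si2, which breaks, C5-C8 and C6-O7, which rise to double bonds, and O9-C5 and C8-C6, which drop to single bonds.

Signs aside, the labelled atoms bear about as much charge at the transition state as at the reactant end of the path.

In every 100 steps computed alike whose labelled atoms bear about as much charge, signs aside, at the transition state, acetonitrile in the conductor-like model lowers the barrier in 51, raises it in 16 and leaves it about the same in 33: this step belongs to the 33 with about the same barrier; in SMD acetonitrile lowers this step's barrier.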